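The forecaster thought at once of two ketenes joining to close a four-membered lactone ring. As drawn, from left to right, this step is a [2+2] cycloaddition of two ketenes to a 4-alkylidene beta-lactone (the diketene type). Partner A is `[O:8]=[C:3]=CCl`, which bears C3 and O8, and partner B is `C[C:9](Cl)=[C:1]=O`, which bears C1 and C9. A sceptic begins by asking what can be read off before anything is assumed. The drawn structures show which atoms meet: C9-C3 forms and C1-O8 forms, while C9-C1 drops to a single bond and C3-O8 drops to a single bond. In the product, C9 carries a methyl group and a chlorine, and C3 carries an exocyclic double bond to a carbon bearing the other chlorine.

Everything beyond that needs an estimate. How would the two new bonds divide the work? The forecaster reasoned that C9 would attack the central carbon C3. It reasoned that the carbon-carbon bond would drive the reaction. C9-C3 should therefore be short at the transition state, and C1-O8 should still be long. How high would the climb be? The forecaster argued that bringing two molecules together would carry a large entropy cost. It expected that cost to sit on top of a moderate electronic barrier. And where along the path would the transition state lie? The forecaster concluded that one bond nearly made and one barely started would place it centrally.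

Each of these questions needs a number. Before any height can be quoted, its terms have to be fixed. Barriers are counted from the separated molecules; unless something else is named they are given in free energy (harmonic, 1 atm), in the gas phase, at ωB97X-D/def2-TZVP//B3LYP-D3(BJ)/def2-SVP. Is the structure in question a true saddle point? It shows a single imaginary frequency of 168i cm-1. How do the two ends of the step compare? Between them stands a reaction energy of -20.3 kcal/mol in free energy (harmonic, 1 atm) between the separate, relaxed molecules of the two sides at ωB97X-D/def2-TZVP//B3LYP-D3(BJ)/def2-SVP in the gas phase. And the climb itself? The calculation gives a barrier of 27.5 kcal/mol in free energy (harmonic, 1 atm) above the separated molecules at ωB97X-D/def2-TZVP//B3LYP-D3(BJ)/def2-SVP in the gas phase. The blind forecast of 30.0 kcal/mol for the barrier in free energy (harmonic, 1 atm) above the separated molecules at ωB97X-D/def2-TZVP//B3LYP-D3(BJ)/def2-SVP in the gas phase came out 2.5 kcal/mol too high.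

What do the distances say? Each one needs its end point for comparison. For the carbon-carbon bond, the closed ring shows C9-C3 measuring 1.51 Å at the product end of the path. The optimised structure has C9-C3 measuring 1.74 Å at the transition state. The forecast of 1.95 Å for C9-C3 came out 0.21 Å too long. The carbon-oxygen contact needs the same two figures. The closed ring shows C1-O8 measuring 1.39 Å at the product end of the path. Set against that stands C1-O8 measuring 2.76 Å at the transition state. The forecast of 2.30 Å for C1-O8 came out 0.46 Å too short.

A distance is one thing and bonding another, and the second needs terms of its own. Bond orders are Wiberg bond orders in the IAO basis and charges are IAO charges, at B3LYP-D3(BJ)/def2-SVP. Which pairing of frontier orbitals lies closer? The gap from the HOMO of partner B to the LUMO of partner A at B3LYP-D3(BJ)/def2-SVP, 4.1 eV, is smaller than the gap from the HOMO of partner A to the LUMO of partner B at B3LYP-D3(BJ)/def2-SVP, 4.6 eV. Has charge moved between the molecules by the top of the climb? Partner B has given up 0.41 e of charge at the transition state, and partner A has taken up 0.41 e of charge at the transition state. Where does that show on the reacting atoms? C9 carries a charge of -0.20 e on C9 at the reactant end of the path, then a charge of -0.05 e on C9 at the transition state. O8 carries a charge of -0.27 e on O8 at the reactant end of the path, then a charge of -0.49 e on O8 at the transition state.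

Now the bonds themselves. The optimised structure holds a bond order of 0.60 for C9-C3 and a bond order of 0.08 for C1-O8. Beside them stand a bond order of 1.20 for C9-C1 and a bond order of 1.59 for C3-O8. The motion across the saddle point can be asked the same question. C9-C3 makes up 77% of the stretching of the two forming bonds in the imaginary mode, and C1-O8 makes up 23% of the stretching of the two forming bonds in the imaginary mode. How far has each forming bond come? C9-C3 has covered 61% of the way to its product bond order at the transition state, and C1-O8 has covered 8% of the way to its product bond order. The two forming bonds have made 35% of their change in bond order on average, with a synchronicity of 0.24 at the transition state. The blind forecast that the transition state would be central does not hold: the transition state is early.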